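`CCC(=O)[C@H:7](C)[c:4]1[n:2][o:8][c:5](=O)[o:9]1`

A methyl group, a hydrogen and the carbonyl of an ethyl ketone sit on C7, and the fourth bond of this stereocentre runs to C4 of a ring: `CCC(=O)[C@H:7](C)[c:4]1[n:2][o:8][c:5](=O)[o:9]1>>CCC(=O)[C@H:7](C)[N:2]=[C:4]=[O:9].O=[C:5]=[O:8]`. As drawn, from left to right, this step is a loss of carbon dioxide from a dioxazolone to an isocyanate (the Lossen type). The left side holds one molecule, `CCC(=O)[C@H:7](C)[c:4]1[n:2][o:8][c:5](=O)[o:9]1`. Its ring has five atoms, in the order C4, N2, O8, C5, O9, and O9 closes back onto C4. C4 carries the side chain through C7, and C5 carries a carbonyl oxygen outside the ring. The right side holds two molecules. One is the isocyanate `CCC(=O)[C@H:7](C)[N:2]=[C:4]=[O:9]`, with N2 on C7 and C4 standing between N2 and O9. The other is carbon dioxide, `O=[C:5]=[O:8]`, made up of C5, its carbonyl oxygen and O8. One bond is new on the product side: C7-N2. Three bonds are gone: C7-C4, N2-O8 and C5-O9. C4-O9 rises to a double bond in the isocyanate, and O8-C5 rises to a double bond in the carbon dioxide. The ketone carbonyl stands directly on C7, the carbon that trades C4 for N2. In the drawing, N2 takes the position on C7 that C4 held, with the same handedness. The class is one in which one molecule becomes two; energies, geometries and harmonic frequencies alike come from B3LYP-D3(BJ)/def2-SVP, gas phase; for both reaction energies the reactant side's energy is taken off the product side's: a difference between the separate, relaxed molecules of the two sides; each species counts as an ideal gas at 1 atm, 298.15 K. This step's reaction energy: -42.3 kcal/mol in electronic energy, -55.9 kcal/mol in free energy; the correction is -13.6 kcal/mol. One molecule ends as two, so vibration has turned into free motion: the entropy term alone comes to -12.3 kcal/mol; the remaining -1.3 kcal/mol of the correction comes from zero-point energy and thermal enthalpy. Over 8,144 computed steps of every class in which one molecule becomes two (up to 24 non-hydrogen atoms), the corrections centre on a median of -15.1 kcal/mol, with four in five between -17.1 kcal/mol and -13.3 kcal/mol; for a step whose class is not counted, that gives: electronic reaction energy less 15.1 kcal/mol, margin 2.0 kcal/mol. That margin comes from the steps counted, most of which lose a small molecule, and does not hold for every class: many steps that split a molecule take off about 18 kcal/mol. -14.1 kcal/mol is the median correction of 256 counted steps of this one class; four in five of them lie from -14.6 kcal/mol to -13.7 kcal/mol; this step's own correction lies over that range. The finer rule puts the reaction energy in free energy of a further step of the class at its electronic reaction energy less 14.1 kcal/mol, margin 0.5 kcal/mol, as far as that range reaches from the median; it is the correction's spread that the margin measures: how accurate the reaction energy is at this level is another matter. Worked on this step, the rule by the count of molecules gives -57.4 kcal/mol; computed: -55.9 kcal/mol; 1.5 kcal/mol apart, inside the count's margin of 2.0 kcal/mol. The class's rule yields -42.3 kcal/mol less 14.1 kcal/mol, that is -56.4 kcal/mol, and leaves 0.5 kcal/mol to the computed -55.9 kcal/mol: inside the class's margin of 0.5 kcal/mol; the nearer estimate is the class's; a step beyond the end of the class's range that lies nearer the median can still lie inside the class's margin, which is that range's longer side.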